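For the step `CN[C:8](=O)[CH:9]=[O:7]>>CN[C:8](=O)[O+:7]=[CH-:9]`, how far and which way does the barrier shift between two kinds of calculation on one set of geometries, does this step go with its class, and what allowance belongs to a next step of that class? C8-O7 has to be made and C8-C9 has to be broken. Sorted by what happens to the bonds, this step stands with steps that start from one molecule, from two public data sets, recomputed alike, in which likewise a carbon-oxygen bond forms and a carbon-carbon bond breaks. The sorting looks at the changing bonds and at which of them share an atom, at nothing beyond in the molecule; the members hold up to 9 non-hydrogen atoms. The reactant is an open chain of two carbons and carries no formal charge. C8 is an amide carbon: it bears a doubly bonded oxygen and a nitrogen, and that nitrogen carries a methyl group and a hydrogen. C9 is an aldehyde carbon: it bears one hydrogen and a double bond to O7. The amide carbon C8 exchanges its partner: C9 is lost, and O7, already bound to C9, takes its place. At the saddle point C8, C9 and O7 form a ring of three atoms. In the product C8-O7 is the new bond: C8 now bears the carbonyl oxygen, the nitrogen and O7; O7 is bound to both carbons and bears a formal positive charge; and C9, left with O7 and its hydrogen, bears a formal negative charge. Counted from the minimum at the reactant end of the path: electronic energies, gas phase, geometries from B3LYP-D3(BJ)/def2-SVP throughout. At B3LYP-D3(BJ)/def2-SVP this step's barrier is 84.4 kcal/mol, at ωB97M-V/def2-TZVP 81.4 kcal/mol: a move by -3.0 kcal/mol. Its class, 46 steps computed alike, has a median of -2.4 kcal/mol for that change, with eight of ten from -3.9 kcal/mol to -0.3 kcal/mol: this step lies inside that span. The barrier at ωB97M-V/def2-TZVP of a next step computed alike is estimated by its barrier at B3LYP-D3(BJ)/def2-SVP with the class's median added, give or take 2.1 kcal/mol: eight of ten or more of the counted steps lay inside. This step's own two misses: 3.0 kcal/mol with nothing added, 0.6 kcal/mol with the median added (82.0 kcal/mol against 81.4 kcal/mol); the second is within the allowance. This step is itself among the 46 steps counted.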